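`CC(C)[CH2:1][C:5](=O)[N:7]=[N+:9]=[N-:4]`

What has to be known before any number can be trusted? First the structures. All five reactants share one reacting chain: a methylene carbon, C1, bound to a carbonyl carbon, C5, which carries the azide chain N7, N9, N4. The difference lies in what else C1 bears. In the isobutyl member, `CC(C)[CH2:1][C:5](=O)[N:7]=[N+:9]=[N-:4]`, C1 bears a carbon with two methyl groups. In the (trimethylsilyl)methyl member, `C[Si](C)(C)[CH2:1][C:5](=O)[N:7]=[N+:9]=[N-:4]`, C1 bears a silicon atom with three methyl groups. In the ethyl member, `C[CH2:1][C:5](=O)[N:7]=[N+:9]=[N-:4]`, C1 bears a methyl group; in the cyanomethyl member, `N#C[CH2:1][C:5](=O)[N:7]=[N+:9]=[N-:4]`, a cyano group; in the propyl member, `CC[CH2:1][C:5](=O)[N:7]=[N+:9]=[N-:4]`, a two-carbon chain. The varying part is joined to the reacting atoms through C1 alone, and C5, N7, N9 and N4 are drawn alike in all five.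

Sorted by the atom joined to C1, four members have carbon there and the (trimethylsilyl)methyl member has silicon. Among those four, that carbon is saturated in the isobutyl, ethyl and propyl members, and it belongs to a triple bond to nitrogen in the cyanomethyl member.

What must happen at these atoms? Drawn for the isobutyl member, the reaction is `CC(C)[CH2:1][C:5](=O)[N:7]=[N+:9]=[N-:4]>>CC(C)[CH2:1][N:7]=[C:5]=O.[N:9]#[N:4]`. C1 moves from C5 to N7: C1-N7 forms, C1-C5 breaks and N7-N9 breaks. C5-N7 rises to a double bond, N9-N4 rises to a triple bond, and N9 and N4 leave as a molecule of nitrogen. The same changes are drawn for every member.

Two questions are open. How high is the barrier to this shift, and does the atom joined to C1 make any difference to it? Any height needs a stated convention. Unless something else is named, an energy here is an electronic energy at ωB97M-V/def2-TZVP on geometries from B3LYP-D3(BJ)/def2-SVP in the gas phase, and a barrier is counted from the reactant at its lowest located minimum.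

Take the branched carbon and the silicon atom as the opening pair. For these two, the barrier in electronic energy above the reactant at its lowest located minimum at ωB97M-V/def2-TZVP//B3LYP-D3(BJ)/def2-SVP in the gas phase for the isobutyl member, 26.9 kcal/mol, and that for the (trimethylsilyl)methyl member, 27.9 kcal/mol, are about the same. Does a cyano group on C1 set its member apart from a methyl group on C1? In the calculation, the barrier in electronic energy above the reactant at its lowest located minimum at ωB97M-V/def2-TZVP//B3LYP-D3(BJ)/def2-SVP in the gas phase for the ethyl member, 27.8 kcal/mol, and that for the cyanomethyl member, 28.8 kcal/mol, are about the same. One member remains, and it comes out with a barrier of 27.7 kcal/mol in electronic energy above the reactant at its lowest located minimum at ωB97M-V/def2-TZVP//B3LYP-D3(BJ)/def2-SVP in the gas phase for the propyl member. How wide is the spread over all five? The barriers span a range of 1.9 kcal/mol between the lowest and the highest value of the barrier in electronic energy above the reactant at its lowest located minimum at ωB97M-V/def2-TZVP//B3LYP-D3(BJ)/def2-SVP in the gas phase in the series.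

Which other quantity changes from member to member along with these barriers? Take the energy of the whole reaction next. In rising order of the reaction energy in electronic energy between the separate, relaxed molecules of the two sides at ωB97M-V/def2-TZVP//B3LYP-D3(BJ)/def2-SVP in the gas phase: the isobutyl member, -52.3 kcal/mol, and the propyl member, -52.2 kcal/mol, and the ethyl member, -51.8 kcal/mol, about the same; the cyanomethyl member, -50.4 kcal/mol; the (trimethylsilyl)methyl member, -46.6 kcal/mol.

A second candidate is a distance at the saddle point: C1-C5, the bond that links the migrating carbon to the carbonyl carbon. In rising order of the length of C1-C5 at the transition state: the (trimethylsilyl)methyl member, 1.57 Å, and the isobutyl member, 1.59 Å, and the propyl member, 1.59 Å, and the ethyl member, 1.60 Å, about the same; the cyanomethyl member, 1.64 Å.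

The two other bonds need their own check. The optimised structures have a C1-N7 distance of 2.16 Å at the transition state of the cyanomethyl member and an N7-N9 distance of 1.84 Å. For comparison, the calculation has a C1-N7 distance of 2.18 Å at the transition state of the isobutyl member and an N7-N9 distance of 1.81 Å.

Distances alone do not tell a sceptic everything, and the bond orders come next. By bond order is meant the Wiberg bond order in the IAO basis, at B3LYP-D3(BJ)/def2-SVP. Where on the path does the saddle point stand? The transition state is early in all five members, and on average the three forming and breaking bonds stand at 37% of their change in bond order at the transition state of the cyanomethyl member. For comparison, on average the three forming and breaking bonds stand at 35% of their change in bond order at the transition state of the isobutyl member.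

Where does N7-N9 stand among the three bonds? At the transition state of the isobutyl member, C1-N7 is less advanced than N7-N9, and at the transition state of the isobutyl member, C1-C5 is less advanced than N7-N9. The cyano group gives the same question a separate test: N7-N9 is further along than C1-N7 at the transition state of the cyanomethyl member, and N7-N9 is further along than C1-C5 at the transition state of the cyanomethyl member.

How evenly do the bonds change across the series? The calculation has a synchronicity of 0.52 at the transition state of the isobutyl member, a synchronicity of 0.54 at the transition state of the (trimethylsilyl)methyl member and a synchronicity of 0.56 at the transition state of the cyanomethyl member. The two remaining members have a synchronicity of 0.53 at the transition state of the ethyl member and a synchronicity of 0.53 at the transition state of the propyl member.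

What remains is the member with silicon on C1, and the two bonds at C1 in particular. At the transition state of the (trimethylsilyl)methyl member, C1-C5 and C1-N7 are about equally far along.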